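`Br[C:4]#[N+:9][O-:6].CC(C)/[CH:1]=[CH:5]/[N+](=O)[O-]>>CC(C)[C@@H:1]1[C:4](Br)=[N:9][O:6][C@H:5]1[N+](=O)[O-]`

`Br[C:4]#[N+:9][O-:6].CC/[CH:1]=[CH:5]/[N+](=O)[O-]>>CC[C@@H:1]1[C:4](Br)=[N:9][O:6][C@H:5]1[N+](=O)[O-]`

The two reactions shown share their class: either one, taken from left to right as drawn, is a 1,3-dipolar cycloaddition of a nitrile oxide to an alkene.

The single change between the two structures is the group on C1: the isopropyl member carries an isopropyl group there, the ethyl member an ethyl group. On the left-hand side of each reaction stand two separate molecules. One is the same in both members: a nitrile oxide with bromine on C4, a chain of C4, N9 and O6 in which N9 bears a formal positive charge and O6 a formal negative one. The other is an alkene with the double bond C1-C5, the nitro group on C5 and the varied group on C1. On the right-hand side of each reaction stands a single molecule, built on a five-membered ring of C1, C4, N9, O6 and C5. Two bonds form in both members, C4-C1 and O6-C5. No link between two atoms is lost, but C4-N9, triple on the left-hand side, is double on the right-hand side, and C1-C5, double on the left-hand side, is single on the right-hand side. On both sides the varied group stands directly on C1, an atom whose bonds change: on the left-hand side C1 is a carbon of the alkene, on the right-hand side a carbon of the ring.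

Either member's reaction energy is a difference between the separate, relaxed molecules of the two sides: right-hand side less left-hand side; the same structures, those optimised at B3LYP-D3(BJ)/def2-SVP, are used at both levels; what is compared throughout is the electronic reaction energy in the gas phase; a difference of 1.0 kcal/mol or less is too close to call; above that, the lower reaction energy is the more negative or less positive one. The isopropyl member has a reaction energy of -41.6 kcal/mol at B3LYP/def2-SVP, the ethyl member one of -41.2 kcal/mol; the two differ by 0.4 kcal/mol: too close to call. For the reaction energy at B3LYP-D3(BJ)/def2-SVP the calculation returns -50.2 kcal/mol for the isopropyl member and -49.1 kcal/mol for the ethyl member; the isopropyl member's reaction energy is the lower of the two, by 1.1 kcal/mol. The ethyl member's reaction energy less the isopropyl member's equals the energy of an exchange on paper, in which the ethyl member's reaction runs forwards and the isopropyl member's backwards. From B3LYP/def2-SVP to B3LYP-D3(BJ)/def2-SVP, -8.6 kcal/mol is the shift of the isopropyl member's reaction energy and -7.9 kcal/mol that of the ethyl member's; the difference between the two changes by 0.7 kcal/mol, from +0.4 kcal/mol to +1.1 kcal/mol. For 935 counted pairs from 1,017 reactions of the class, this change of level shifts a reaction energy by 7.4 kcal/mol and the difference within a pair by 0.6 kcal/mol, median sizes; in eight pairs out of ten the difference changes by at most 1.2 kcal/mol; ranking is possible at B3LYP/def2-SVP for 645 pairs: at B3LYP-D3(BJ)/def2-SVP the ranking comes out the same in 575, opposite in 8, too close to call in 62; the pairs counted for the class include this pair. If a pair is a new one of this class, the difference at B3LYP/def2-SVP is kept as the estimate at B3LYP-D3(BJ)/def2-SVP, with 1.2 kcal/mol either way covering eight cases out of ten; in 575 of the 645 ranked pairs the lower member stays the same; for a single reaction energy the median shift is 7.4 kcal/mol: at least twice a difference's 0.6 kcal/mol; whether either level is right in itself, these counts do not say. Carried over unchanged, this pair's difference would be off by 0.7 kcal/mol, within the 1.2 kcal/mol allowed; the call is too close at B3LYP/def2-SVP; at B3LYP-D3(BJ)/def2-SVP the lower reaction energy belongs to the isopropyl member.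

How often such an estimate holds was counted on some computed cases of the class; for further cases it may hold less often.

The reaction energies are better taken from ωB97M-V/def2-TZVP, which on the same geometries gives -57.8 kcal/mol for the isopropyl member and -56.9 kcal/mol for the ethyl member.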